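The case pairs a three-atom partner, `[CH:4]#[N+:2][O-:3]`, with a cyclic enone ester, `COC(=O)[C:8]1=[CH:9]CCC1=O`. In the first, the terminal carbon C4 carries one hydrogen and is drawn with a triple bond to N2, which bears a formal positive charge; O3 sits at the other end with a formal negative charge. In the second, the reacting double bond C8-C9 lies inside a five-membered carbocycle. C8 bears the methyl ester group and is also bonded directly to the ring ketone carbon, so it carries no hydrogen. C9 carries one hydrogen and a ring methylene neighbour.

The product, `COC(=O)[C@@:8]12C(=O)CC[C@@H:9]1[O:3][N:2]=[CH:4]2`, tells which bonds must change. C4-C8 forms and O3-C9 forms, and a second five-membered ring is thereby fused onto the carbocycle. The link C4-N2 drops to a double bond, and C8-C9 drops to a single bond. C8 ends as a quaternary centre, and C9 ends bonded to oxygen. The reacting atoms make up a ring of five atoms at the transition state, with a conjugated carbonyl group turned s-cis to the reacting double bond.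

Three questions are left open by the drawings. How high is the barrier? Where on the path does the transition state lie? Do the two new bonds change together or one after the other? The discussion below states only what the calculation shows on each.

Two conventions come first. As for energies, barriers are counted from the complex of the two partners; unless something else is named they are given in electronic energy, in the gas phase, at B3LYP-D3(BJ)/def2-SVP. As for the electronic descriptors, charges are IAO charges and bond orders are Wiberg bond orders in the IAO basis.

The path is followed from the reactant end, and the quantities to look at are the two separations between the partners, carbon to carbon and oxygen to carbon. On the climb, at 26% of the stretch of the path in which the bonds change the electronic energy at B3LYP-D3(BJ)/def2-SVP in the gas phase is 14.7 kcal/mol above the complex of the two partners, with C4-C8 at 2.33 Å (bond order 0.16), O3-C9 at 2.29 Å (0.19).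

Where does the summit come? According to the computed path, the transition state lies at 37% of the stretch of the path in which the bonds change, and judged by how far the bond changes have come, the transition state is early. The height at that place is a 15.8 kcal/mol barrier in electronic energy above the complex of the two partners at B3LYP-D3(BJ)/def2-SVP in the gas phase. A single-point evaluation on the same geometry yields a 17.7 kcal/mol barrier in electronic energy above the complex of the two partners at ωB97M-V/def2-TZVP//B3LYP-D3(BJ)/def2-SVP in the gas phase.

The question of sequence is taken at the summit itself. There, O3-C9 and C4-C8 are about equally far along at the transition state. On the overall form of the profile, the path runs in one stage. The midpoints of the two bond changes can also be located: C4-C8 reaches half of its change at 51% of the stretch of the path in which the bonds change, and O3-C9 reaches half of its change at 53% of that stretch.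

What remains is the product side of the summit, where the same two contacts are inspected again along with the energy relative to the starting complex. On that side, at 75% of the stretch of the path in which the bonds change the electronic energy at B3LYP-D3(BJ)/def2-SVP in the gas phase is 5.0 kcal/mol below the complex of the two partners, with C4-C8 at 1.73 Å (bond order 0.78), O3-C9 at 1.87 Å (0.66).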